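`[H]/N=[CH:3]\[C:8](=O)/[CH:6]=[CH:4]/C`

Both reactants carry an imine carbon, C3, bonded to the carbonyl carbon C8 of an enone whose alkene carbons are C6 and C4, and C4 bears a methyl group. In the hydrogen member, `[H]/N=[CH:3]\[C:8](=O)/[CH:6]=[CH:4]/C`, C3 bears a hydrogen atom. In the amino member, `[H]/N=[C:3](/N)[C:8](=O)/[CH:6]=[CH:4]/C`, the same position bears an amino group, and nothing else is changed. The varied group therefore sits directly on a reacting atom. Set beside the reactant, the product `[H]/N=[CH:3]\[CH:4](C)[CH:6]=[C:8]=O` has C3 on the other terminus of the three-carbon unit: C8-C3 breaks, C3-C4 forms, C6-C4 drops to a single bond, and C8-C6 rises to a double bond, so that a ketene group is drawn at C8. The reacting atoms C3, C8, C6 and C4 make up a ring of four at the saddle point.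

The forecaster pictured C3 at the saddle point as only partially bound to both termini. It reasoned that the oxygen-bearing fragment would take on negative character and that the migrating carbon would take on positive character. A second nitrogen lone pair on C3 should, in the forecaster's view, spread such positive charge over two nitrogen atoms. The forecaster thought that added size and lost conjugation would count for little against this. The amino member was therefore expected to have the lower barrier.

For the energies, barriers are counted from the reactant as the data set optimised it on its own; unless something else is named they are given in electronic energy, in the gas phase, at B3LYP-D3/TZVP. The energies are the RGD1 data set's own, at B3LYP-D3/TZVP; the set assigned each saddle point to its reaction with a trained classifier and reports no path followed from any of them at a DFT level; bond orders and charges are ours, at B3LYP-D3(BJ)/def2-SVP on the data set's geometries. On the effect of the change, the barrier in electronic energy at B3LYP-D3/TZVP in the gas phase (above the reactant as the data set optimised it on its own) of the amino member and that of the hydrogen member lie 0.2 kcal/mol apart, which counts as about the same. On the two barriers: the blind forecast that the amino member would have the lower barrier does not hold: the barrier in electronic energy at B3LYP-D3/TZVP in the gas phase (above the reactant as the data set optimised it on its own) for the hydrogen member, 74.7 kcal/mol, and that for the amino member, 74.9 kcal/mol, are about the same.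

The group stands on C3. The bond to ask about next is the one that C3 gives up, and the calculation gives this result: C8-C3 at the transition state of the hydrogen member, 1.86 Å, is shorter than that bond at the transition state of the amino member, 1.99 Å. For the bond that C3 makes, C3-C4 at the transition state of the hydrogen member, 1.97 Å, is shorter than that bond at the transition state of the amino member, 2.08 Å. Within the hydrogen member, C3-C4 at the transition state of the hydrogen member, 1.97 Å, is longer than C8-C3, 1.86 Å. Within the amino member, C8-C3 at the transition state of the amino member, 1.99 Å, is shorter than C3-C4, 2.08 Å. On position, the transition state is central in both members.

The charge on the migrating carbon comes next, and here by bond order is meant the Wiberg bond order in the IAO basis, by charge the IAO charge, at B3LYP-D3(BJ)/def2-SVP on the data set's geometries. By the calculation, the charge on C3 at the transition state of the hydrogen member, -0.05 e, is more negative than that at the transition state of the amino member, 0.15 e. For the two termini, the two members are about the same in the charge on C8 and the charge on C4, all at the transition state. As to the product side, the calculation finds that the reaction energy in electronic energy at B3LYP-D3/TZVP in the gas phase (between the molecules of the two sides, each as the data set optimised it on its own) for the hydrogen member, 6.1 kcal/mol, and that for the amino member, 6.7 kcal/mol, are about the same.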